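`c1ccc([C:7]#[N+:5][S-:8])cc1.c1ccc(C[C:2]#[CH:6])nc1`

The bonds to be made are C7-C2 and S8-C6, and no bond is lost entirely in the reaction as drawn, `c1ccc([C:7]#[N+:5][S-:8])cc1.c1ccc(C[C:2]#[CH:6])nc1>>c1ccc(-[c:7]2[n:5][s:8][cH:6][c:2]2Cc2ccccn2)cc1`. As drawn, from left to right, this step is a 1,3-dipolar cycloaddition of a nitrile sulfide to an alkyne.

Read the first partner, `c1ccc([C:7]#[N+:5][S-:8])cc1`, from the phenyl ring outward. C7 is attached to that ring and joined by a triple bond to N5, and N5 carries S8; as drawn, N5 bears the formal positive charge and S8 the formal negative one. The second partner, `c1ccc(C[C:2]#[CH:6])nc1`, is a terminal alkyne. C2 carries the methylene group that links it to the pyridine ring, and C6 carries the terminal hydrogen.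

In the product, `c1ccc(-[c:7]2[n:5][s:8][cH:6][c:2]2Cc2ccccn2)cc1`, C7 is bonded to C2 and S8 to C6. Counting around the new ring from C7 gives N5, S8, C6 and C2. C7-N5 and C2-C6, both drawn triple in the partners, are now bonds of that ring. The phenyl ring stays on C7, the methylene group stays on C2, and the hydrogen stays on C6. The product holds a five-membered ring that neither partner has, beside its phenyl and pyridine rings.

Two readings apply from here on. For the energies, unless the sentence names something else, read every energy as electronic energy at B3LYP-D3(BJ)/def2-SVP in the gas phase and every barrier as measured from the complex of the two partners. For the bonds, by bond order is meant the Wiberg bond order in the IAO basis.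

How far apart do C7 and C2 stand at the first point worth a look, and how far apart S8 and C6? 2% into the stretch of the path in which the bonds change, the electronic energy at B3LYP-D3(BJ)/def2-SVP in the gas phase stands at 11.5 kcal/mol above the complex of the two partners; C7-C2 is 2.69 Å long (bond order 0.05), S8-C6 is 2.83 Å long (0.08).

How high is the barrier? The calculation gives a 16.9 kcal/mol barrier at B3LYP-D3(BJ)/def2-SVP in the gas phase, in electronic energy, above the complex of the two partners. Right beside it stands a 19.2 kcal/mol barrier at ωB97M-V/def2-TZVP//B3LYP-D3(BJ)/def2-SVP in the gas phase, in electronic energy, above the complex of the two partners.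

Where does the transition state lie on the path? The transition state lies at 26% of the stretch of the path in which the bonds change.

And how far have the two forming bonds come, by bond order, at that point? The two forming bonds have made 21% of their change in bond order at the transition state, on average: by that measure (under 40% early, over 60% late) it is early; where it lies on the way, in per cent of the stretch, is another measure.

The path runs in one stage. The atoms to look at once more are C7 and C2, and S8 and C6. What do their distances and bond orders come to past the transition state? 77% into the stretch of the path in which the bonds change, the electronic energy at B3LYP-D3(BJ)/def2-SVP in the gas phase stands at 32.7 kcal/mol below the complex of the two partners; C7-C2 is 1.59 Å long (bond order 1.02), S8-C6 is 2.16 Å long (0.94). From the point at 77% of that stretch the energy has 34.6 kcal/mol yet to fall to the minimum at the product end of the path. The step comes with a reaction energy of -67.3 kcal/mol at B3LYP-D3(BJ)/def2-SVP in the gas phase, in electronic energy, between the minima at the two ends of the path. On the same geometries the more reliable ωB97M-V/def2-TZVP gives this step a reaction energy of -75.6 kcal/mol.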